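How do these two molecules join, and how high is the barrier on the way?

Start with the groups on the reacting atoms in `FC(F)(F)[C:1]#[N+:8][O-:2].CCS(=O)(=O)[C:9]#[N:7]>>CCS(=O)(=O)[c:9]1[o:2][n:8][c:1](C(F)(F)F)[n:7]1`. C1 carries a trifluoromethyl group, and C9 carries an ethylsulfonyl group, attached through its sulfur, which also bears two oxygens and the ethyl chain.

The step drawn here, read from left to right, is a 1,3-dipolar cycloaddition of a nitrile oxide to a nitrile.

Take the left-hand molecule. Its reacting part is a chain of three atoms, C1, N8 and O2. C1 is triple-bonded to N8, N8 holds a formal positive charge, and O2, singly bonded to N8, holds a formal negative charge. O2 has no other neighbour, and the only other neighbour of C1 is the carbon of the trifluoromethyl group.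

Now the right-hand molecule. C9 is triple-bonded to N7, and N7 is a terminal atom with nothing else on it. The ethylsulfonyl group stays attached to C9 throughout.

Next, pair the atoms. C1 and O2 are the two ends of the chain, while C9 and N7 are the two atoms of the triple bond. Two bonds form: C1-N7 joins the carbon of the left-hand molecule to the nitrogen of the right-hand one, and O2-C9 joins its oxygen to the carbon. At the saddle point the reacting atoms form a ring of five atoms.

The drawn triple bonds C1-N8 and N7-C9 end up as bonds of a new five-membered ring in the product. The formal charges are gone from that molecule, and the ring carries the trifluoromethyl group on C1 and the ethylsulfonyl group on C9.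

In this class two molecules meet at the saddle point; level, geometries and harmonic frequencies: B3LYP-D3(BJ)/def2-SVP, gas phase; both barriers count from the separated molecules.

Vibrations keep half a quantum each even at absolute zero: the zero-point energy; its change on the way to the saddle point goes into the barrier.

A correction of +0.6 kcal/mol leads from 7.2 kcal/mol in electronic energy to 7.8 kcal/mol with zero-point energy.

56 reactions counted for the class: a median correction of +0.7 kcal/mol, four in five between +0.4 kcal/mol and +1.2 kcal/mol.

What to try on a further reaction of the class: add 0.7 kcal/mol, allow a margin of 0.5 kcal/mol; at least four cases in five stayed inside that.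

This reaction's own sum, 7.9 kcal/mol, misses the computed 7.8 kcal/mol by 0.1 kcal/mol: inside the margin.

How often such an estimate holds was counted on some computed cases of the class; for further cases it may hold less often.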